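In the reaction `CC[N:8]1[C:7](=[O:1])[C:6](=[O:10])[CH:2]=[C:5]1c1ccccc1>>CC/[N:8]=[C:5](\c1ccccc1)[CH:2]=[C:6]=[O:10].[C-:7]#[O+:1]`, an ethyl group sits on N8, a phenyl group on C5 and a single hydrogen on C2. As drawn, from left to right, this step is a loss of carbon monoxide from a pyrrole-2,3-dione to an imidoylketene. The reactant `CC[N:8]1[C:7](=[O:1])[C:6](=[O:10])[CH:2]=[C:5]1c1ccccc1` is a five-membered ring of N8, C7, C6, C2 and C5. Its two carbonyl groups stand on neighbouring ring atoms: C7 bears O1 and is bonded to N8, while C6 bears O10 and is bonded to C2. A double bond joins C2 to C5, and C5 is bonded to N8 as well. Two bonds break in this step, N8-C7 and C7-C6, the two ring bonds on either side of C7. C7 departs with O1 as the molecule `[C-:7]#[O+:1]`, in which C7-O1 rises to a triple bond; the drawing places a formal negative charge on C7 and a formal positive charge on O1. The remaining four ring atoms form the open chain of `CC/[N:8]=[C:5](/[CH:2]=[C:6]=[O:10])c1ccccc1`. In that chain N8-C5 rises to a double bond, C2-C5 drops to a single bond and C6-C2 rises to a double bond. N8 has two bonded neighbours in this product, C5 and a carbon of the ethyl group, and C6 is the central atom between C2 and O10, with a double bond to each.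
The structures are the gas-phase ones throughout, and a solvent model is laid on them in single-point calculations; every barrier is taken from the reactant at its lowest located minimum; all barriers rest on electronic energies from B3LYP-D3(BJ)/def2-SVP. The barrier of this step is 45.8 kcal/mol in the gas phase, 48.6 kcal/mol in a conductor-like polarizable continuum model of toluene, a shift of +2.8 kcal/mol with the change of medium. In the class as counted, 245 steps, the barrier shifts by a median of +2.8 kcal/mol, in eight of ten steps by +2.1 kcal/mol to +3.2 kcal/mol; this step is one of the counted; it lies within that span. Where a further step of this class comes in, to get the barrier in the conductor-like model of toluene, add 2.8 kcal/mol to the one in the gas phase; the margin that goes with the estimate is 0.7 kcal/mol, the farthest that the span runs from its median; what the margin covers is the shift's spread among the counted steps, not a model's error. Put to this step, the rule gives 45.8 kcal/mol plus 2.8 kcal/mol, or 48.6 kcal/mol: to the tenth the barrier computed in the conductor-like model of toluene; had nothing been added, 2.8 kcal/mol would lie between the two.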